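`O=[C:8]1[CH2:5][C@@:6](c2ccccc2)(c2ccoc2)[O:7]1`

A phenyl group and a furan ring sit on C6, right next to O7, in the step drawn as `O=[C:8]1[CH2:5][C@@:6](c2ccccc2)(c2ccoc2)[O:7]1>>O=[C:8]=[CH2:5].c1ccc([C:6](c2ccoc2)=[O:7])cc1`. The step drawn here, read from left to right, is a [2+2] cycloreversion of a beta-lactone to a ketene and a carbonyl compound.

The left side is a single molecule built on a four-membered ring. Going round that ring, the atoms are C5, C6, O7 and C8. C8 is a carbonyl carbon: it carries a double-bonded oxygen outside the ring, and its two ring partners are C5 and O7. C5 is a methylene carbon with two hydrogens. C6 has four different partners, namely C5, O7, the phenyl group and the furan ring, and the drawing gives it a defined configuration. The furan is attached through a carbon that is one atom removed from the furan oxygen.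

The right side holds two separate molecules. One is the parent ketene, where C8 is double-bonded to its oxygen on one side and to C5, now a methylene end, on the other. The other is a ketone whose carbonyl carbon is C6, with O7 as the carbonyl oxygen and the phenyl group and furan ring as its two carbon groups. With three partners, C6 carries no configuration on this side.

C5-C6 breaks. O7-C8 breaks. C5-C8 rises to a double bond, and C6-O7 rises to a double bond. No pair of atoms that stands apart on the left is joined on the right.

The geometries come from B3LYP-D3(BJ)/def2-SVP and stay the same at both levels; electronic energies in the gas phase are used throughout; a reaction energy is the difference between the separate, relaxed molecules of the two sides. This step's reaction energy reads 23.4 kcal/mol at B3LYP-D3(BJ)/def2-SVP and 17.8 kcal/mol at B3LYP-D3(BJ)/def2-TZVP, a shift of -5.6 kcal/mol. In this class, with 167 steps counted, shifts run from -7.3 kcal/mol to -5.4 kcal/mol in eight cases of ten, with a median of -5.9 kcal/mol; among those counted, this step lies inside that span. For a further step of this class, the class's rule gives its reaction energy at B3LYP-D3(BJ)/def2-TZVP as the one at B3LYP-D3(BJ)/def2-SVP less 5.9 kcal/mol; the margin is 1.4 kcal/mol, that span's farthest reach from its median; the margin tells how well the one level can stand in for the other in this class, not how accurate either is. On this step: 23.4 kcal/mol less 5.9 kcal/mol gives 17.5 kcal/mol; the calculation at B3LYP-D3(BJ)/def2-TZVP has 17.8 kcal/mol, a gap of 0.3 kcal/mol, inside the margin. With the geometries unchanged, a better level, ωB97M-V/def2-TZVP, gives this step a reaction energy of +25.6 kcal/mol.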